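`CO[B:6](OC)[C@@H:1]1[CH:4]=[CH:8][C:7](C2CC2)=[CH:3]1`

Start with the drawing. The ring has five carbons. C1 is the saturated ring carbon, and it carries one hydrogen and the dimethoxyboryl group through B6. Its ring neighbours are C4 and C3, each with one hydrogen. C4-C8 and C7-C3 are the two ring double bonds, and C7 bears the cyclopropyl group, so the substituent stands at the ring position farthest from C1 on the drawn diene.

The reaction as drawn is `CO[B:6](OC)[C@@H:1]1[CH:4]=[CH:8][C:7](C2CC2)=[CH:3]1>>CO[B:6](OC)[C@H:4]1[CH:1]=[CH:3][C:7](C2CC2)=[CH:8]1`. Reading across the arrow, B6-C4 forms and B6-C1 breaks. C1-C3 rises to a double bond, and C8-C7 rises to a double bond. C4-C8 drops to a single bond, and C7-C3 drops to a single bond.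

As drawn, from left to right, this step is a [1,5]-sigmatropic shift of a boryl group around a cyclopentadiene ring.

The two sides of this step are mirror images of one molecule, which a drawing without stereo marks does not show: the step is degenerate.

From the structures one would expect boron to migrate well, because its empty p orbital could reach the diene end as the old bond loosens. The forecaster pictured a bridged transition state with boron over the edge between C1 and C4. The two methoxy groups should feed lone-pair density into that empty orbital and should raise the barrier. The cyclopropyl group on C7 should have only a mild effect on the barrier, since it would stand remote from both reacting carbons. For the two ends of the step, the forecaster reasoned that C3 and C8 flanked C7 and that C1 and C4 lay one bond further out. It reasoned that both sides would be the same constitutional isomer, so the reaction should be close to thermoneutral. Any small gap should come only from the details of the two minima.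

The level is ωB97M-V/def2-TZVP//B3LYP-D3(BJ)/def2-SVP in the gas phase and the energies are given in electronic energy, unless something else is named; a barrier is counted from the reactant at its lowest located minimum.

The boryl shift faces a barrier of 15.0 kcal/mol in electronic energy above the reactant at its lowest located minimum at ωB97M-V/def2-TZVP//B3LYP-D3(BJ)/def2-SVP in the gas phase. The blind forecast of 17.0 kcal/mol for the barrier in electronic energy above the reactant at its lowest located minimum at ωB97M-V/def2-TZVP//B3LYP-D3(BJ)/def2-SVP in the gas phase lies 2.0 kcal/mol over the calculated value and counts as a hit.

What do other methods give on the same structures? Keeping the structures of the saddle point and of the minima on both sides as B3LYP-D3(BJ)/def2-SVP gave them, the barrier in electronic energy above the reactant at its lowest located minimum in the gas phase is 14.6 kcal/mol at B3LYP-D3(BJ)/def2-SVP, 12.9 kcal/mol at M06-2X/6-31G(d), 15.9 kcal/mol at ωB97X-D/6-311+G(d,p), 14.0 kcal/mol at ωB97X-D/def2-SVP and 15.0 kcal/mol at ωB97M-V/def2-TZVP. Taking the shifts one by one, set against B3LYP-D3(BJ)/def2-SVP, M06-2X/6-31G(d)//B3LYP-D3(BJ)/def2-SVP lowers the barrier, counted from the reactant at its lowest located minimum, by 1.7 kcal/mol, both in electronic energy in the gas phase. The next one goes the other way: set against B3LYP-D3(BJ)/def2-SVP, ωB97X-D/6-311+G(d,p)//B3LYP-D3(BJ)/def2-SVP raises the barrier, counted from the reactant at its lowest located minimum, by 1.3 kcal/mol, both in electronic energy in the gas phase. Set against B3LYP-D3(BJ)/def2-SVP, ωB97X-D/def2-SVP//B3LYP-D3(BJ)/def2-SVP moves the barrier, counted from the reactant at its lowest located minimum, by 0.6 kcal/mol, which counts as about the same, both in electronic energy in the gas phase.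

Solvent comes last. Going from the gas phase to a conductor-like polarizable continuum model of acetonitrile at B3LYP-D3(BJ)/def2-SVP, in electronic energy, moves the barrier, counted from the reactant at its lowest located minimum, by 0.0 kcal/mol, which counts as about the same, and going from the gas phase to the SMD (solvation model based on density) continuum model of acetonitrile at B3LYP-D3(BJ)/def2-SVP, in electronic energy, moves the barrier, counted from the reactant at its lowest located minimum, by 0.1 kcal/mol, which counts as about the same. With the second solvent, going from the gas phase to a conductor-like polarizable continuum model of toluene at B3LYP-D3(BJ)/def2-SVP, in electronic energy, moves the barrier, counted from the reactant at its lowest located minimum, by 0.0 kcal/mol, which counts as about the same, and going from the gas phase to the SMD (solvation model based on density) continuum model of toluene at B3LYP-D3(BJ)/def2-SVP, in electronic energy, moves the barrier, counted from the reactant at its lowest located minimum, by 0.2 kcal/mol, which counts as about the same.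

Now to where the step leads. The path ends with a -0.3 kcal/mol reaction energy in electronic energy between the minima at the two ends of the path at ωB97M-V/def2-TZVP//B3LYP-D3(BJ)/def2-SVP in the gas phase. The geometry's own method gives a -0.3 kcal/mol reaction energy in electronic energy between the minima at the two ends of the path at B3LYP-D3(BJ)/def2-SVP in the gas phase. The calculation also has a 0.0 kcal/mol reaction energy in electronic energy between the separate, relaxed molecules of the two sides at ωB97M-V/def2-TZVP//B3LYP-D3(BJ)/def2-SVP in the gas phase. The blind forecast of 0.3 kcal/mol for the reaction energy in electronic energy between the separate, relaxed molecules of the two sides at ωB97M-V/def2-TZVP//B3LYP-D3(BJ)/def2-SVP in the gas phase lies 0.3 kcal/mol over the calculated value and counts as a hit.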